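Look at the two molecules as drawn before you think about any energy. The first partner is `CC(=O)[C:7]#[N+:1][O-:2]`. Its reacting carbon C7 carries an acetyl group and is tied to N1, which bears a formal positive charge, and N1 is tied to O2, which bears a formal negative one. The second partner is `C[C:5]1=[CH:6]CCC1=O`, a ring of five carbons. C5 carries a methyl group and sits next to the ring ketone, while C6 carries a hydrogen.

What has to happen? The new bonds are C7-C6 and O2-C5, and with them a new ring closes onto the carbocycle, giving `CC(=O)C1=NO[C@]2(C)C(=O)CC[C@H]12`.

How high would you set the climb from the drawings alone? The forecaster reasoned that the acetyl group and the ring ketone both pull electron density away from their partners. It reasoned that such a pairing would weaken the interplay between the partners and should push the barrier up. The forecaster expected the methyl group on the carbon that becomes quaternary to add a further cost. For the reaction energy the forecaster reasoned that two pi bonds would be traded for two sigma bonds, which should release energy. It thought that the loss of enone conjugation and the fused framework with its quaternary centre would take some of that back.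

Now you need a convention: energies are given in electronic energy at ωB97M-V/def2-TZVP//B3LYP-D3(BJ)/def2-SVP in the gas phase, unless something else is named, and a barrier is counted from the separated molecules. For this saddle point the calculation finds a barrier in electronic energy above the separated molecules at ωB97M-V/def2-TZVP//B3LYP-D3(BJ)/def2-SVP in the gas phase that comes to 10.3 kcal/mol. On the height of the climb, the blind forecast of 15.0 kcal/mol for the barrier in electronic energy above the separated molecules at ωB97M-V/def2-TZVP//B3LYP-D3(BJ)/def2-SVP in the gas phase lies 4.7 kcal/mol over the calculated value. Across the whole step the products lie at a -48.7 kcal/mol reaction energy in electronic energy between the separate, relaxed molecules of the two sides at ωB97M-V/def2-TZVP//B3LYP-D3(BJ)/def2-SVP in the gas phase. The blind forecast of -42.0 kcal/mol for the reaction energy in electronic energy between the separate, relaxed molecules of the two sides at ωB97M-V/def2-TZVP//B3LYP-D3(BJ)/def2-SVP in the gas phase lies 6.7 kcal/mol over the calculated value.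

From where else can you count? The two partners form a complex on their way in, and from that starting point the same saddle point shows a barrier in electronic energy above the complex of the two partners at ωB97M-V/def2-TZVP//B3LYP-D3(BJ)/def2-SVP in the gas phase that comes to 14.5 kcal/mol. At the level of the geometries themselves, counted from the complex of the two partners the barrier in electronic energy at B3LYP-D3(BJ)/def2-SVP in the gas phase is 6.6 kcal/mol higher than counted from the separated molecules. One caution: in a basis of this size each partner borrows the other's basis functions once the two are close, which lowers the complex and the transition state by a few kcal/mol against the separated molecules (basis-set superposition).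

What do other levels make of the same geometries? Set side by side, the barrier in electronic energy above the separated molecules in the gas phase, always with the saddle point and the minima on both sides as optimised at B3LYP-D3(BJ)/def2-SVP, comes to 4.7 kcal/mol at B3LYP-D3(BJ)/def2-SVP, 8.0 kcal/mol at B3LYP-D3(BJ)/def2-TZVP, 10.1 kcal/mol at M06-2X/6-311+G(d,p), 9.0 kcal/mol at ωB97X-D/def2-SVP and 10.3 kcal/mol at ωB97M-V/def2-TZVP. Against the geometry's own level you can read each step separately: going from B3LYP-D3(BJ)/def2-SVP to B3LYP-D3(BJ)/def2-TZVP//B3LYP-D3(BJ)/def2-SVP, in electronic energy in the gas phase, raises the barrier, counted from the separated molecules, by 3.2 kcal/mol. Next, going from B3LYP-D3(BJ)/def2-SVP to ωB97X-D/def2-SVP//B3LYP-D3(BJ)/def2-SVP, in electronic energy in the gas phase, raises the barrier, counted from the separated molecules, by 4.2 kcal/mol. Finally, going from B3LYP-D3(BJ)/def2-SVP to M06-2X/6-311+G(d,p)//B3LYP-D3(BJ)/def2-SVP, in electronic energy in the gas phase, raises the barrier, counted from the separated molecules, by 5.4 kcal/mol.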